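The forecaster saw the structures, the bonds that change, the level and the medium. It saw no number of the calculation. I start from the same drawing, and I go step by step.

Here is the step: `N#Cc1cccc(-[c:11]2[n:6][n:3][cH:8][n:5][n:7]2)c1.C[C:9]#[CH:2]>>C[C:9]1=[CH:2][C@@:11]2(c3cccc(C#N)c3)[N:6]=[N:3][C@@H:8]1[N:5]=[N:7]2`. As drawn, from left to right, this step is a Diels-Alder reaction of an azine with an alkyne. Partner A is `N#Cc1cccc(-[c:11]2[n:6][n:3][cH:8][n:5][n:7]2)c1`, which bears N3, N5, N6, N7, C8 and C11, and partner B is `[CH:2]#[C:9]C`, which bears C2 and C9.

I read the drawing first. Partner A is a six-membered ring of four nitrogens and two carbons. C11 carries the aryl ring with its cyano group. C8 carries only hydrogen. In partner B, C9 carries the methyl group and C2 carries hydrogen.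

Now the bonds. Two bonds form: C11-C2 and C8-C9. C2-C9 goes from a triple bond to a double bond. N6-N3 and N7-N5 each rise to a double bond. C11-N6, C11-N7, N3-C8 and N5-C8 each drop to a single bond. I hold on to that list and turn to the forecast.

The forecaster reasoned that the cyano group would make the ring of partner A more electrophilic and lower its empty orbital. It reasoned that the methyl group would raise the occupied orbital of partner B a little. The forecaster judged the barrier from the balance of those two effects.

Next came the geometry. The forecaster pictured the aryl group on C11 hindering close approach. C11-C2 should therefore be the longer bond at the transition state, and C8-C9 should be the shorter. Both distances should still be long. The forecaster concluded that the partners would still be well separated at the saddle point and that the transition state would be early.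

That ends the forecast. I go to the calculation, and I need a convention for the energies. The setting, unless another is named: electronic energy, ωB97M-V/def2-TZVP//B3LYP-D3(BJ)/def2-SVP, the gas phase, with a barrier measured from the separated molecules.

I begin with the path itself. The saddle point has a single imaginary frequency of 487i cm-1. The path has a single stage.

Which pair of frontier orbitals lies closer? The gap from the HOMO of partner A to the LUMO of partner B at B3LYP-D3(BJ)/def2-SVP, 8.1 eV, is larger than the gap from the HOMO of partner B to the LUMO of partner A at B3LYP-D3(BJ)/def2-SVP, 4.0 eV.

Where does the step end up in energy? The two sides differ by a reaction energy of -37.0 kcal/mol at ωB97M-V/def2-TZVP//B3LYP-D3(BJ)/def2-SVP in the gas phase, in electronic energy, between the separate, relaxed molecules of the two sides.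

How high is the climb? On the geometries optimised at B3LYP-D3(BJ)/def2-SVP, the saddle point's and those of the minima on both sides, the barrier in electronic energy above the separated molecules in the gas phase comes to 14.1 kcal/mol at B3LYP-D3(BJ)/def2-SVP, 12.2 kcal/mol at B3LYP-D3(BJ)/6-31G(d), 10.7 kcal/mol at PBE0-D3(BJ)/def2-SVP, 19.5 kcal/mol at ωB97X-D/def2-TZVP and 17.1 kcal/mol at ωB97M-V/def2-TZVP. The blind forecast of 22.0 kcal/mol for the barrier in electronic energy above the separated molecules at ωB97M-V/def2-TZVP//B3LYP-D3(BJ)/def2-SVP in the gas phase was 4.9 kcal/mol too high.

I commit to that and move to the new bonds. The optimised saddle point has a C11-C2 distance of 2.17 Å at the transition state. The forecast of 2.32 Å for C11-C2 was 0.15 Å too long, which counts as a hit. The partner bond comes out with a C8-C9 distance of 2.15 Å. The forecast of 2.20 Å for C8-C9 was 0.05 Å too long, which counts as a hit.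

Where do these two bonds end up? The path closes with a C11-C2 distance of 1.50 Å at the product end of the path and a C8-C9 distance of 1.50 Å.

Now the motion across the saddle. Of the stretching of the two forming bonds in the imaginary mode, C11-C2 makes up 45%, and of the stretching of the two forming bonds in the imaginary mode, C8-C9 makes up 55%.

Next I want the electrons. The charges are IAO charges and the bond orders are of Wiberg's kind, in the IAO basis, at B3LYP-D3(BJ)/def2-SVP. Does charge cross between the partners? Here partner B has given up 0.12 e of charge at the transition state, and partner A has taken up 0.12 e of charge at the transition state.

I look at the bonds in the ring and the alkyne. At the saddle point I find a C2-C9 bond order of 2.45 at the transition state, with an N6-N3 bond order of 1.61 and a C11-N7 bond order of 1.21.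

Last question: how far have the new bonds come? C11-C2 stands at 32% of its change in bond order, and C8-C9 stands at 33% of its change in bond order. At the transition state, C8-C9 and C11-C2 are about equally far along. The two forming bonds have made 33% of their change in bond order on average at the transition state. The blind forecast that the transition state would be early holds: the saddle point is early.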